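`C[C:4](C)=[O+:2][O-:7].Clc1ccccc1C[SH:3]`

Two methyl groups sit on C4 of the carbonyl oxide `C[C:4](C)=[O+:2][O-:7]`; C4 is doubly bonded to O2, and O2, with a formal positive charge, is joined to O7, with a formal negative charge. In the thiol `Clc1ccccc1C[SH:3]`, S3 bears H3 and a methylene group, and this methylene group stands on a benzene ring that has a chlorine atom on the adjacent ring carbon. The reaction as drawn is `C[C:4](C)=[O+:2][O-:7].Clc1ccccc1C[SH:3]>>C[C:4](C)([O:2][OH:7])[S:3]Cc1ccccc1Cl`. As drawn, from left to right, this step is an addition of the S-H bond of a single thiol molecule across a carbonyl oxide, computed in the gas phase.

The two reactants give one molecule, `C[C:4](C)([O:2][OH:7])[S:3]Cc1ccccc1Cl`. Two bonds form and one breaks. C4-S3 forms, between the central carbon of the carbonyl oxide and the sulfur of the thiol. S3-H3 breaks, and H3 passes from S3 to O7. O7-H3 forms at the terminal oxygen. C4-O2 drops to a single bond. In the product, C4 has four single bonds: to the two methyl carbons, to O2 and to S3. O2 links C4 to O7, and O7 closes the chain with H3, a hydroperoxide group. S3 is a sulfide sulfur between C4 and the methylene carbon. The formal charges of the carbonyl oxide are absent from the product, which carries none on any atom.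

Both levels are run on one set of geometries, from B3LYP-D3(BJ)/def2-SVP; electronic energies in the gas phase are used throughout; reaction energies are differences between the separate, relaxed molecules of the two sides. From M06-2X/def2-TZVP to ωB97M-V/def2-TZVP this step's reaction energy goes from -43.0 kcal/mol to -42.1 kcal/mol: the reaction energy shifts by +0.9 kcal/mol. Over 92 counted steps of this class, the median shift is +0.9 kcal/mol and eight of ten fall between +0.7 kcal/mol and +1.2 kcal/mol; this step is among those counted and lies inside that span. For a further step in this class, the estimate of the reaction energy at ωB97M-V/def2-TZVP is the value at M06-2X/def2-TZVP plus 0.9 kcal/mol, usually to within 0.3 kcal/mol (how far that span reaches from its median); it is the shift's spread that the margin measures: how near either level comes to the true value is another matter. On this step -43.0 kcal/mol plus 0.9 kcal/mol gives -42.1 kcal/mol, which is the value computed at ωB97M-V/def2-TZVP to the tenth; if the 0.9 kcal/mol is left out, the gap comes to 0.9 kcal/mol.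

How often such an estimate holds was counted on some computed cases of the class; for further cases it may hold less often.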